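Question: which bonds change in `CC(=O)[C:6]#[N+:4][O-:9].CO[C:3](C)=[CH2:1]>>CO[C@:3]1(C)[O:9][N:4]=[C:6](C(C)=O)[CH2:1]1`, and what does this step tell about a further step of its class?

As drawn, from left to right, this step is a 1,3-dipolar cycloaddition of a nitrile oxide to an alkene.

Two bonds have to be made, C6-C1 and O9-C3, and no bond has to be broken outright. On the left stands the nitrile oxide, in which C6 is triply bonded to N4. N4 carries a formal positive charge and is singly bonded to O9, which carries a formal negative charge. An acetyl group stands on C6. The alkene partner has its double bond between the methylene carbon C1 and C3, and C3 bears a methoxy group and a methyl group. On the right stands one molecule with a ring of five atoms, running from C3 through O9, N4, C6 and C1 back to C3. In that ring C6-N4 is a double bond, C1-C3 drops to a single bond, and the two formal charges are gone. C3 now carries four different groups: the methoxy group, the methyl group, O9 and C1. The product is drawn with one defined configuration at C3.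

Only the level of the energy changes: the geometries are those of B3LYP-D3(BJ)/def2-SVP; reaction energies are differences between the separate, relaxed molecules of the two sides; the energies are electronic, in the gas phase. For this step the calculation gives a reaction energy of -49.6 kcal/mol at B3LYP-D3(BJ)/def2-SVP and of -57.1 kcal/mol at ωB97M-V/def2-TZVP; the shift is -7.5 kcal/mol. Within the class, over 1,539 counted steps, shifts run from -9.6 kcal/mol to -5.8 kcal/mol in eight cases of ten, with a median of -7.2 kcal/mol; among those counted, this step lies inside that span. For a further step in this class, the class's rule gives its reaction energy at ωB97M-V/def2-TZVP as the one at B3LYP-D3(BJ)/def2-SVP less 7.2 kcal/mol, allowing 2.4 kcal/mol, as far as that span reaches from the median; what the margin covers is the shift's spread among the counted steps, not the error of either level. Worked on this step, -49.6 kcal/mol less 7.2 kcal/mol makes -56.8 kcal/mol, against -57.1 kcal/mol at ωB97M-V/def2-TZVP, a gap of 0.3 kcal/mol, inside the margin.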